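Before any number is trusted, what do the drawn structures say? The reactant `CC[CH2:4][O:8][N:1](O)[CH3:3]` has a central nitrogen, N1, that carries three groups: a hydroxyl group, a methyl group whose carbon is C3, and the oxygen O8 of a propoxy chain. O8 is bonded to C4, a methylene carbon that bears an ethyl group and the hydrogen H4. C3 bears H3. The products are the aldehyde `CCC=O`, the oxime `C=NO` and the hydrogen molecule `[H][H]`.

The list of changes can be read off directly. N1-O8 breaks, which separates the two heavy fragments. C4-H4 breaks and C3-H3 breaks, and the two freed hydrogens join as the new bond H4-H3 forms. C4-O8 rises to a double bond in the aldehyde, and C3-N1 rises to a double bond in the oxime. The reacting atoms H4, C4, O8, N1, C3 and H3 form a ring of six atoms at the transition state.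

That leaves questions which the drawing does not answer. Where do the atoms stand at the two ends of the stretch in which the bonds change? Where in that stretch does the transition state lie? Do the two bonds from carbon to hydrogen change together or one after the other? How high is the barrier?

Two conventions have to be fixed at this point. For the energies, the level is B3LYP-D3(BJ)/def2-SVP in the gas phase and the energies are given in electronic energy, unless something else is named; a barrier is counted from the minimum at the reactant end of the path. For the bonds, by bond order is meant the Wiberg bond order in the IAO basis, by charge the IAO charge.

The place to look at near the reactant end is the gap between the two hydrogens, along with the link from nitrogen to oxygen. In the computed path, 2% into the stretch of the path in which the bonds change, the electronic energy at B3LYP-D3(BJ)/def2-SVP in the gas phase stands at 21.1 kcal/mol above the minimum at the reactant end of the path; H4-H3 is 1.68 Å long (bond order 0.01), C3-H3 is 1.10 Å long (0.93), N1-O8 is 1.67 Å long (0.81), C4-H4 is 1.11 Å long (0.92).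

Where does the top of the path lie? According to the calculation, the transition state comes at 65% of the stretch of the path in which the bonds change. How do the four bonds compare there? The sceptic asks how each of the three bonds that involve a hydrogen atom stands beside the nitrogen-oxygen link. At that point, as the bond orders show, at the transition state, C4-H4 is less advanced than N1-O8, and at the transition state, C3-H3 is less advanced than N1-O8. For the new bond, at the transition state, H4-H3 is less advanced than N1-O8.

What of the two carbon-hydrogen bonds, one on each fragment? On this, along the path C4-H4 and C3-H3 change together.

Now the height. The path's own top corresponds to a barrier of 45.5 kcal/mol in electronic energy above the minimum at the reactant end of the path at B3LYP-D3(BJ)/def2-SVP in the gas phase. A single-point energy on the same geometries yields a barrier of 55.8 kcal/mol in electronic energy above the minimum at the reactant end of the path at ωB97M-V/def2-TZVP//B3LYP-D3(BJ)/def2-SVP in the gas phase.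

What remains to inspect is the product end: the hydrogen molecule, and the distances from each hydrogen to its former carbon. There, 99% into the stretch of the path in which the bonds change, the electronic energy at B3LYP-D3(BJ)/def2-SVP in the gas phase stands at 22.1 kcal/mol above the minimum at the reactant end of the path; H4-H3 is 0.76 Å long (bond order 0.90), C3-H3 is 1.87 Å long (0.06), N1-O8 is 2.33 Å long (0.03), C4-H4 is 2.08 Å long (0.03).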